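Start from the drawing: `CN(C)C(=O)c1ccc[c:8](-[c:4]2[n:1][o:3][c:7](=O)[o:2]2)c1>>CN(C)C(=O)c1ccc[c:8]([N:1]=[C:4]=[O:2])c1.O=[C:7]=[O:3]`. The step drawn here, read from left to right, is a loss of carbon dioxide from a dioxazolone to an isocyanate (the Lossen type).

On first sight of these structures the forecaster pictured the ring losing carbon dioxide while the aryl group moved from C4 to N1. The ring on the left holds C4, N1, O3, C7 and O2, and C7 also carries a carbonyl oxygen. The aryl carbon C8 sits on C4, and the dimethylamide group stands meta to C8. On the way to the isocyanate, C8-C4, N1-O3 and C7-O2 break and C8-N1 forms, while C4-O2 and O3-C7 each rise to a double bond.

The forecaster reasoned that the barrier would come chiefly from cleaving N1-O3 and starting the ring opening. It thought the nitrogen would stay short of electrons until the aryl group arrived to help it. The forecaster judged the dimethylamide group to be mildly electron-withdrawing and expected it to add slightly to the barrier. The forecaster guessed one figure for the free-energy barrier on these lines.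

At the saddle point, N1-O3 and C7-O2 were expected to have gone a good way toward breaking. The aryl group should be only partway across, with C8 bridging C4 and N1. C8-C4 should be stretched but still partly bonded, and C8-N1 should be partly formed. It guessed a length for each of these two bonds. The forecaster concluded that the transition state would be central.

For the energies, barriers are counted from the minimum at the reactant end of the path; unless something else is named they are given in free energy (low modes after Grimme, 1 M), in the gas phase, at ωB97M-V/def2-TZVP//B3LYP-D3(BJ)/def2-SVP. For the step as a whole, the calculation has a -45.3 kcal/mol reaction energy in free energy (low modes after Grimme, 1 M) between the minima at the two ends of the path at ωB97M-V/def2-TZVP//B3LYP-D3(BJ)/def2-SVP in the gas phase. The climb to the saddle point comes out as a 40.7 kcal/mol barrier in free energy (low modes after Grimme, 1 M) above the minimum at the reactant end of the path at ωB97M-V/def2-TZVP//B3LYP-D3(BJ)/def2-SVP in the gas phase. The blind forecast of 33.0 kcal/mol for the barrier in free energy (low modes after Grimme, 1 M) above the minimum at the reactant end of the path at ωB97M-V/def2-TZVP//B3LYP-D3(BJ)/def2-SVP in the gas phase was 7.7 kcal/mol too low. The saddle point itself carries a single imaginary frequency of 417i cm-1.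

For the bonds themselves, the bond orders are of Wiberg's kind, in the IAO basis and the charges are IAO charges, at B3LYP-D3(BJ)/def2-SVP. The new link from the aryl carbon to nitrogen finishes with C8-N1 at 1.39 Å at the product end of the path; the saddle point has C8-N1 at 2.14 Å at the transition state. The forecast of 2.10 Å for C8-N1 was 0.04 Å too short, which counts as a hit. The aryl carbon's old link goes from C8-C4 at 1.46 Å at the reactant end of the path to C8-C4 at 1.53 Å at the transition state. The forecast of 1.85 Å for C8-C4 was 0.32 Å too long.

In the ring, one breaking bond goes from N1-O3 at 1.41 Å at the reactant end of the path to N1-O3 at 1.93 Å at the transition state. The other ring bond that breaks goes from C7-O2 at 1.38 Å at the reactant end of the path to C7-O2 at 2.12 Å at the transition state. Two further ring bonds stand at a C4-O2 bond order of 1.50 and an O3-C7 bond order of 1.67.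

How far has each bond come in its bond order? C8-N1 has made 15% of its change in bond order, and C8-C4 has made 20% of its change in bond order. In the ring, N1-O3 has made 65% of its change in bond order, and C7-O2 has made 79% of its change in bond order. The motion at the saddle point sits mainly in the ring: N1-O3 makes up 43% of the stretching of the four forming and breaking bonds in the imaginary mode, and C7-O2 makes up 36% of the stretching of the four forming and breaking bonds in the imaginary mode. The path has a single stage. The four forming and breaking bonds have made 45% of their change in bond order on average at the transition state. That leaves the position of the saddle point on the path: the blind forecast that the transition state would be central holds: the transition state is central.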